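`C[C:3](C)=[CH2:7].CN[CH2:8][NH2:6]`

A ring of six reacting atoms, C3, C7, H6, N6, C8 and H8, stands at the saddle point of this step: `C[C:3](C)=[CH2:7].CN[CH2:8][NH2:6]>>[H]/[N:6]=[CH:8]\NC.C[CH:3](C)[CH3:7]`. Two carbon-hydrogen bonds form, a carbon-hydrogen bond breaks, a hydrogen-nitrogen bond breaks, a carbon-nitrogen single bond becomes a double bond and a carbon-carbon double bond becomes a single bond: this step and the other members of its class, steps that start from two molecules, taken from a public data set and computed anew, share this pattern of bonds. Membership goes by the changing bonds and by which of them share an atom, not by what else the molecules bear; the largest member has 10 non-hydrogen atoms. The first molecule, `[CH2:7]=[C:3](C)C`, is isobutene: C3 bears two methyl groups and is joined by a double bond to C7, a terminal methylene carbon with two hydrogens. The second molecule, `CN[CH2:8][NH2:6]`, is a diamine built on a single methylene carbon, C8, which carries H8, a second hydrogen, the amino nitrogen N6 and a methylamino group. N6 bears H6 and a second hydrogen. On the side of C3, the H8-C8 bond breaks and the new C3-H8 bond forms. On the side of C7, the H6-N6 bond breaks and the new C7-H6 bond forms. In the same step, C8-N6 rises to a double bond and C3-C7 drops to a single bond. The products are the formamidine `[H]/[N:6]=[CH:8]\NC`, with its new double bond between C8 and N6 and one hydrogen on N6, and isobutane `C[CH:3](C)[CH3:7]`, in which C3 now bears the former H8 and C7, now a methyl carbon, bears the former H6. B3LYP-D3(BJ)/def2-SVP, gas phase, for energies, geometries and harmonic frequencies alike; in this class two molecules meet at the saddle point, and both barriers count from the separated molecules. The zero-point energy is the vibrational energy left at absolute zero; the saddle point's share less the starting point's is added to the electronic barrier. -3.8 kcal/mol: that is the correction of this step, whose barrier is 36.5 kcal/mol in electronic energy and 32.7 kcal/mol with zero-point energy. Counted over 51 of the class's steps, the correction has a median of -3.2 kcal/mol; the middle four fifths reach from -3.7 kcal/mol to -2.8 kcal/mol; the step told here lies under that range. An estimate for a further step of the class: its electronic barrier with 3.2 kcal/mol taken off, give or take 0.5 kcal/mol; at least four counted steps in five bear that out. Here: 33.3 kcal/mol with the median correction, 32.7 kcal/mol by the calculation: 0.6 kcal/mol apart, outside the margin. B3LYP-D3(BJ)/def2-SVP puts this step's electronic barrier too low: on the same geometries ωB97M-V/def2-TZVP gives 46.2 kcal/mol.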